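How high is the barrier when one aromatic ring has to swing past its neighbour? The source of both energies and geometries is OrbMol v2, a neural network potential. You will work from three drawings, and you will read each one the same way: first the axis, then the four positions that flank it, then whatever else rides along. In each the step is the passage of two joined aromatic rings through a common plane. Begin with compound P, `[c:9]1([O:8]C)ccc(F)[cH:4][c:2]1-[c:3]1[cH:6]ccc[c:5]1/[CH:7]=N/NC[C@H]1C[C@H](CNC1)C(O)=O`. One ring is a benzene ring with a fluorine atom and a methoxy group, and the other is a benzene ring with a side chain. What flanks the axis? Around C2-C3 of compound P, C9 bears a methoxy group, C4 bears a hydrogen, C5 bears an alkene or imine carbon and C6 bears a hydrogen. That side chain runs from C7 through two nitrogen atoms and a methylene group to a saturated six-membered ring, which holds a ring nitrogen and a carboxylic acid. Which atoms meet in the plane? Going through the plane brings C9 of compound P past C6 and C4 past C5. Does anything else move? C5-C7 of compound P turns as well on the way.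

Next take compound Q, `c1(cc[c:16]([c:13](-[c:11]2[c:17](C#N)c(=O)[nH]c([cH:10]2)-c2ccc(cc2)Br)[cH:14]1)[O:12]C)OC`. Here a benzene ring with two methoxy groups sits on a six-membered ring that holds a ring nitrogen and a carbonyl group, and that second ring also carries a bromophenyl group away from the axis. Look at the four flanking positions again. Next to the axis of compound Q, C16 bears a methoxy group, C14 bears a hydrogen, C17 bears a cyano group and C10 bears a hydrogen. Now pair them up. At the top of the barrier C16 of compound Q faces C10 and C14 faces C17.

Finally comes compound R, `c1c(OC)c[c:24](OC)[c:19](-[c:21]2[c:23](c(N)c(c([c:22]2-[c:26]2ccc(F)cc2)SC)C#N)[C:20]#N)[cH:25]1`. Its benzene ring with two methoxy groups sits on a second benzene ring with every position taken: besides the axis you find two cyano groups, an amino group, a methylthio group and a fluorophenyl group. Around C21-C19 of compound R, C24 bears a methoxy group, C25 bears a hydrogen, C23 bears a cyano group and C22 bears an aryl ring. Going through the plane brings C23 of compound R past C25 and C22 past C24. C22-C26 of compound R turns as well on the way.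

How do the barriers rank? Take them in the order of the drawings, and at each one read the height, the angle, the nearest contact and the end point. The zero is the first minimum, with gas-phase electronic energy. The first figure to write down is a barrier of 15.9 kcal/mol for compound P. A single starting conformer stands behind each barrier. What happens to the angle on the way? At the top of the barrier the twist of one ring against the other of compound P comes to 7°; it is about 65° in the starting form and about 70° in the final form. And which atoms come nearest? Where C9 of compound P passes C6, the nearest approach is O8···H6 at 1.96 Å. Where does the path finish? The end of compound P lies at 0.9 kcal/mol against the start, which counts as level. The potential approximates ωB97M-V with def2-TZVPD. Your next entry is a 9.4 kcal/mol barrier for compound Q. What does the angle do this time? The angle between the two ring planes of compound Q moves from about 50° through 0° at the top of the barrier to about 55°. At the top of the barrier, where C16 of compound Q meets C10, O12···H10 is down to 1.92 Å. The end of compound Q lies at 0.2 kcal/mol against the start, which counts as level. A single saddle point was found per molecule, and more may exist. Last comes a 28.8 kcal/mol barrier for compound R. In the starting form the twist of one ring against the other of compound R is about 65°, at the top of the barrier 6°, in the final form about 70°. Where C23 of compound R passes C25, the nearest approach is C20···H25 at 2.03 Å. End minus start of compound R comes to 0.4 kcal/mol, and the two count as level. The molecules differ in more than the groups next to the axis. Now line the three up, with your opening question in mind. Ranked by rising barrier: compound Q, compound P, compound R.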